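Student: How high is the barrier for opening this ring, and how close did a forecast from the structures alone come?

Tutor: Let us begin with what the forecaster could see, and what it could not. It had the drawn structures, the list of bonds that change, the level and the medium, and it had none of the numbers of the calculation. You can stand exactly where it stood, so here is the step as drawn: `CC(=O)O[C@@H:9]1[C:3](=O)[CH:6]=[C:5]1C>>CC(=O)O/[CH:9]=[C:5](/C)[CH:6]=[C:3]=O`. The step drawn here, read from left to right, is an electrocyclic ring opening of a cyclobutenone to a vinylketene.

Now read the drawing slowly. The reactant is a four-membered ring. Going round it from C9, you meet the carbonyl carbon C3, then C6, then C5, which carries the methyl group and closes back onto C9. C9 also carries the acetate oxygen and one hydrogen. C3-C9 breaks. C3-C6 rises to a double bond, which makes C3 the central carbon of a ketene. C5-C9 rises to a double bond as well, and C6-C5 drops to a single bond. The open chain therefore has the acetate oxygen on a carbon of one double bond and the ketene at its other end.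

From this, the forecaster built its picture. The forecaster reasoned that opening the small ring and gaining a ketene conjugated with an alkene would leave the step roughly even in energy or mildly downhill. From that balance it expected a transition state sitting centrally between ring and open chain. The forecaster argued that a lone pair on the acetate oxygen would feed into the stretching bond and lower the barrier relative to the unsubstituted ring. The carbonyl oxygen on C3 should accept electron density as the ketene forms, and the forecaster thought that this would ease the polarisation of the breaking bond. The forecaster concluded that the barrier of a parent ring opening, lowered by this help, would give its figure for the climb. C3-C9 would be stretched at the transition state, and the forecaster guessed a figure for that length too.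

Now we can turn to the calculation, and to the energies. The level is ωB97M-V/def2-TZVP//B3LYP-D3(BJ)/def2-SVP in the gas phase and the energies are given in electronic energy, unless something else is named; a barrier is counted from the reactant at its lowest located minimum. For the step as a whole, the calculation arrives at a reaction energy in electronic energy between the separate, relaxed molecules of the two sides at ωB97M-V/def2-TZVP//B3LYP-D3(BJ)/def2-SVP in the gas phase that comes to -1.3 kcal/mol.

Next comes the climb, and the surroundings are the place to start. Going from the gas phase to the SMD (solvation model based on density) continuum model of acetonitrile at B3LYP-D3(BJ)/def2-SVP, in electronic energy, raises the barrier, counted from the reactant at its lowest located minimum, by 1.1 kcal/mol. Going from the gas phase to the SMD (solvation model based on density) continuum model of toluene at B3LYP-D3(BJ)/def2-SVP, in electronic energy, moves the barrier, counted from the reactant at its lowest located minimum, by 1.0 kcal/mol, which counts as about the same.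

Then we compare the methods. Keeping the structures of the saddle point and of the minima on both sides as B3LYP-D3(BJ)/def2-SVP gave them, the barrier in electronic energy above the reactant at its lowest located minimum in the gas phase is 34.5 kcal/mol at B3LYP-D3(BJ)/def2-SVP, 37.7 kcal/mol at M06-2X/6-311+G(d,p), 37.4 kcal/mol at M06-2X/def2-TZVP, 37.2 kcal/mol at PBE0-D3(BJ)/def2-SVP and 38.1 kcal/mol at ωB97M-V/def2-TZVP. The blind forecast of 27.0 kcal/mol for the barrier in electronic energy above the reactant at its lowest located minimum at ωB97M-V/def2-TZVP//B3LYP-D3(BJ)/def2-SVP in the gas phase was 11.1 kcal/mol too low.

Let us go back to the bond that breaks. The optimised structures have C3-C9 at 1.57 Å at the reactant end of the path and C3-C9 at 2.12 Å at the transition state. On that distance, the forecast of 2.05 Å for C3-C9 was 0.07 Å too short, which counts as a hit.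

The remaining bonds come next, and for them we need one convention. Bond orders are Wiberg bond orders in the IAO basis and charges are IAO charges, at B3LYP-D3(BJ)/def2-SVP. The saddle point has C3-C9 with a bond order of 0.40 at the transition state. Beside it stand C3-C6 with a bond order of 1.35, C5-C9 with a bond order of 1.29 and C6-C5 with a bond order of 1.39. C3-C9 has covered 59% of the way to its product bond order. The path has a single stage.

That leaves the look of the transition state. The blind forecast that the transition state would be central holds: the saddle point is central.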